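Start with the groups that sit next to the metal, and keep the whole step in front of you while you read them. `CC1=CC(=O)[C@@]2(O[C@@H]2[C:1](C)=[O:4])C(=O)N1.[IrH+:3]1<-2<-3<-4<-5(<-[NH:6](C)CC[O:5]1)<-[c]1(C)[c]5([c-]4([c]2(C)[c]13C)C)C>>CC1=CC(=O)[C@@]2(O[C@@H]2[C@@H:1](C)[OH:4])C(=O)N1.[Ir+:3]<-1<-2<-3<-45(<-[c]6(C)[c]4([c]3([c-]2([c]16C)C)C)C)[O:5]CC[N:6]5C`. The ligands on Ir3 at the start include pentamethylcyclopentadienyl and an amino alkoxide. Look at Ir3 first: it also carries H3, while N6 carries H6 and a methyl group. A chain of two carbons links N6 to O5, and together with Ir3 these atoms make a five-membered ring. The origin of structures and energies is the neural network potential OrbMol v2. Now turn to the partner. C1 and O4 form a ketone, and C1 carries a methyl group and a carbon of an epoxide. That epoxide shares its other carbon with a six-membered ring holding a nitrogen and two further carbonyl groups. What happens here is the reduction of a carbonyl group by an iridium hydride and the amine bound beside it. Which bonds change? As drawn, C1-H3 and O4-H6 form, and Ir3-H3 and N6-H6 break. What charge does the metal complex carry? The charges drawn on the metal and on its ring cancel, and the complex is neutral. Do the partners ever drift apart? At the start and at the end the two molecules lie together as one complex.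

The drawing gives you atoms and leaves the shape of the passage open, and you can put that to the lengths one at a time. How far does H3 move away from the metal? Ir3-H3 passes from 1.59 Å in the reactant form to 1.88 Å in the transition structure. And how far has H6 moved away from its nitrogen? In the reactant form N6-H6 is 1.02 Å, at the saddle point 1.14 Å. Does the hydride reach carbon before the proton sets off? The hydride still bridges metal and carbon at the saddle point, nearer to carbon, while the proton is on the move. The angle Ir3-H3-C1 is 149° in the transition state. What about the distance between O4 and H6 at that moment? The saddle-point length of O4-H6 is left out, as the method fixes it less well. How does the carbonyl group fare? At the saddle point O4-C1 comes to 1.32 Å; it is 1.21 Å in the reactant form and 1.42 Å in the product form. And how do the new bonds end up? C1-H3 runs from 1.25 Å in the transition state to 1.09 Å in the product form. O4-H6 is 0.97 Å in the product form. What happens on the ligand meanwhile? Ir3-N6 passes from 2.15 Å through 2.11 Å at the saddle point to 1.93 Å. At the saddle point Ir3-O5 stands at 2.04 Å; it is 2.09 Å in the reactant form and 2.01 Å in the product form.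

OrbMol v2 was fitted to ωB97M-V/def2-TZVPD, and a small network trained at that level on similar steps corrected its electronic energies. What do the energies say? The measure is gas-phase electronic energy, from the starting minimum. The step carries a barrier that comes to 22.1 kcal/mol. A single conformer and arrangement of the partners was followed, and a lower one may exist. The product form faces an activation barrier of 20.4 kcal/mol for the way back. The step ends 1.7 kcal/mol above its start. The electronic energies hold no zero-point energy.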